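What has to happen for a saturated hydrocarbon to add across three atoms of a charged chain in a single step?

The reactants are `CC(C)C` and `[H]/N=[C-]/[NH+]=N\C`. In the labelled drawing `C[CH:3](C)C`, C3 is the tertiary carbon: it bears three methyl groups and the hydrogen H3. In `[H]/N=[C-:1]/[NH+]=[N:7]\C`, C1 is drawn with a formal negative charge and is doubly bonded to an imine nitrogen that bears a hydrogen. C1 is also bonded to a nitrogen drawn with a formal positive charge, and that nitrogen is doubly bonded to N7, which bears a methyl group.

Which bonds change? The product is `[H]/N=[C:1](/N[NH:7]C)[C:3](C)(C)C`, one molecule. C3-C1 forms, N7-H3 forms, and C3-H3 breaks. The tert-butyl group then sits on C1 and the hydrogen on N7, and neither formal charge is drawn in the product.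

What shape do the reacting atoms take? C1, the nitrogen between, N7, H3 and C3 form a ring of five atoms at the transition state.

The RGD1 data set reports no path followed from this saddle point at a DFT level; it assigned the saddle point to this reaction with a trained classifier. The saddle point and the energies are the set's: electronic energies at B3LYP-D3/TZVP in the gas phase, each side as the set optimised it, each molecule on its own. Ours, at B3LYP-D3(BJ)/def2-SVP on the set's geometries, are the bond orders (Wiberg, IAO basis) and the IAO charges.

How long are the three bonds at the saddle point? The optimised structure has C3-C1 at 2.59 Å and N7-H3 at 1.30 Å and C3-H3 at 1.37 Å at the transition state.

How do the two new bonds compare there? In bond order, the bond order of N7-H3 at the transition state, 0.43, is larger than that of C3-C1, 0.25. Counted as shares of each bond's own change, N7-H3 has made 48% of its change in bond order at the transition state, and C3-C1 has made 26% of its change in bond order. The computed verdict on this pair: at the transition state, N7-H3 is further along than C3-C1.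

And the bond that breaks? For it the bond orders say that C3-H3 has made 49% of its change in bond order at the transition state.

Does the saddle point look like the reactants or like the product? Over all three bonds, on average the three forming and breaking bonds stand at 41% of their change in bond order at the transition state, and this is a central transition state. The spread among the three shares is expressed as a synchronicity of 0.82 at the transition state.

How high is the climb? The calculation gives a 28.3 kcal/mol barrier above the separate reactants.

How do the two sides compare in energy? The step comes with a reaction energy of -59.7 kcal/mol.

What does the way back cost? The back reaction faces a reverse barrier above the product that comes to 88.0 kcal/mol.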